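`C[N:7]1[C:3](=[O:8])[C:9](=[O:5])[CH:2]=[C:1]1c1ccc(C=O)cc1`

Notes to self on this ring. A methyl group sits on N7, and an aryl ring with a para formyl group sits on C1, the other ring neighbour of N7 being C3. C3 and C9 are adjacent ring carbons, each with a carbonyl oxygen: O8 on C3, O5 on C9. C2 carries the one ring hydrogen and a double bond to C1. The ring has five atoms. Drawn out, the step is `C[N:7]1[C:3](=[O:8])[C:9](=[O:5])[CH:2]=[C:1]1c1ccc(C=O)cc1>>C/[N:7]=[C:1](\c1ccc(C=O)cc1)[CH:2]=[C:9]=[O:5].[C-:3]#[O+:8]`. The step drawn here, read from left to right, is a loss of carbon monoxide from a pyrrole-2,3-dione to an imidoylketene. Both bonds that break, N7-C3 and C3-C9, end on C3, so C3 leaves with O8 as carbon monoxide. In the same step N7-C1 rises to a double bond, C9-C2 rises to a double bond, C3-O8 rises to a triple bond, and C2-C1 drops to a single bond.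

What would one expect from the structures alone? The forecaster reasoned that the two adjacent carbonyls would repel each other and that C3-C9 would be weak. It reasoned that losing the amide link between N7 and C3 should cost energy. It also expected the aryl group to stabilise the open ketene. The forecaster expected relief from the carbonyl repulsion on the product side, along with a very stable carbon monoxide molecule. Against that it expected the price of one amide bond and one carbon-carbon sigma bond. The forecaster judged the step uphill in electronic energy. The forecaster pictured a barrier that heat could cross.

How high is the saddle point? Energies are given in electronic energy at ωB97M-V/def2-TZVP//B3LYP-D3(BJ)/def2-SVP in the gas phase, unless something else is named, and a barrier is counted from the reactant at its lowest located minimum. The calculation finds a 43.0 kcal/mol barrier in electronic energy above the reactant at its lowest located minimum at ωB97M-V/def2-TZVP//B3LYP-D3(BJ)/def2-SVP in the gas phase. The blind forecast of 36.0 kcal/mol for the barrier in electronic energy above the reactant at its lowest located minimum at ωB97M-V/def2-TZVP//B3LYP-D3(BJ)/def2-SVP in the gas phase was 7.0 kcal/mol too low.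

Now up the ladder of energy kinds. The first rung is a 39.4 kcal/mol barrier in electronic energy with zero-point energy above the reactant at its lowest located minimum at ωB97M-V/def2-TZVP//B3LYP-D3(BJ)/def2-SVP in the gas phase. The next rung is a 40.2 kcal/mol barrier in enthalpy above the reactant at its lowest located minimum at ωB97M-V/def2-TZVP//B3LYP-D3(BJ)/def2-SVP in the gas phase. Free energy comes as a 38.1 kcal/mol barrier in free energy (harmonic, 1 M) above the reactant at its lowest located minimum at ωB97M-V/def2-TZVP//B3LYP-D3(BJ)/def2-SVP in the gas phase.

The treatment of low modes after Grimme gives each vibration an entropy between that of a harmonic oscillator and that of a free rotor, closer to the rotor the softer the vibration, while zero-point energy and enthalpy stay harmonic. With it the value is a 38.5 kcal/mol barrier in free energy (low modes after Grimme, 1 M) above the reactant at its lowest located minimum at ωB97M-V/def2-TZVP//B3LYP-D3(BJ)/def2-SVP in the gas phase.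

Next, the same geometries under other methods: the barrier in electronic energy above the reactant at its lowest located minimum in the gas phase, always with the saddle point and the minima on both sides as optimised at B3LYP-D3(BJ)/def2-SVP, comes to 45.0 kcal/mol at B3LYP-D3(BJ)/def2-SVP, 40.3 kcal/mol at B3LYP-D3(BJ)/def2-TZVP, 48.4 kcal/mol at PBE0-D3(BJ)/def2-TZVP, 46.3 kcal/mol at ωB97X-D/6-311+G(d,p) and 43.0 kcal/mol at ωB97M-V/def2-TZVP.

Solvent comes last. Going from the gas phase to the SMD (solvation model based on density) continuum model of acetonitrile at B3LYP-D3(BJ)/def2-SVP, in electronic energy, raises the barrier, counted from the reactant at its lowest located minimum, by 7.0 kcal/mol.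

Where does the step lead? The path ends on a 28.3 kcal/mol reaction energy in electronic energy between the minima at the two ends of the path at ωB97M-V/def2-TZVP//B3LYP-D3(BJ)/def2-SVP in the gas phase. The two sides show a 30.2 kcal/mol reaction energy in electronic energy between the separate, relaxed molecules of the two sides at ωB97M-V/def2-TZVP//B3LYP-D3(BJ)/def2-SVP in the gas phase. The blind forecast of 12.0 kcal/mol for the reaction energy in electronic energy between the separate, relaxed molecules of the two sides at ωB97M-V/def2-TZVP//B3LYP-D3(BJ)/def2-SVP in the gas phase was 18.2 kcal/mol too low.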